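The forecaster looked at `CCC1(CC)c2n(c(c(n[c:2]2[Cl:1])NC2CCC2)=O)[C@H](C(NCc2ccc(cc2)/C(N)=N/[H])=O)C1.c1c[n-:4]nc1>>c1(ccc(/C(N)=N/[H])cc1)CNC(=O)[C@@H]1CC(CC)(c2[c:2](-[n:4]3cccn3)nc(NC3CCC3)c(n21)=O)CC.[Cl-:1]` and thought that the ring around C2 would not be strongly electrophilic. As drawn, the step is an attack by an anionic nucleophile at a halogen-bearing aromatic carbon. The forecaster reasoned that the lactam nitrogen and the cyclobutylamino group would feed electron density into that ring. What has to be known here? Two lengths at the transition state and one barrier have to be known.

The forecaster reasoned that the overall step should be exothermic in the gas phase because chloride is a much weaker base than pyrazolide. The forecaster concluded that this would favour a somewhat early to central transition state. It expected C2-N4 to stay well above its final length there. It expected C2-Cl1 to be stretched as well, since the ring could hold only part of the charge before chloride would begin to leave.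

The forecaster reasoned separately about the barrier. It assumed that the anion would be strongly bound to the amidine and amide groups of the substrate before attack. It reasoned that reaching C2 would give up part of that binding and would push charge into an electron-rich ring. It also expected an entropy cost from a tighter arrangement. From these costs it inferred a figure for the barrier.

What stands behind the numbers that can test all this? The structures and energies were taken from OrbMol v2, which is a neural network potential. Gas-phase free energy (low modes after Grimme, at 298 K and 1 atm) is meant, counted from the partners' complex.

For the bond between C2 and N4, what is the yardstick? The calculation supplies a C2-N4 distance of 1.42 Å at the end of the path. Beside it stands a C2-N4 distance of 1.78 Å at the saddle. The guess of 1.90 Å for C2-N4 turned out 0.12 Å too long.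

The bond to chlorine needs a yardstick too, and here it is a C2-Cl1 distance of 1.74 Å at the reactant end. Beside it stands a C2-Cl1 distance of 1.84 Å in the transition structure. The forecast of 2.05 Å for C2-Cl1 turned out 0.21 Å too long.

Distances alone leave open what the electrons are doing, so what do the bonds themselves report? GFN2-xTB provided charges and Wiberg bond orders. The saddle point shows a bond order of 0.54 for C2-N4 at the saddle point, alongside a bond order of 0.83 for C2-Cl1. And where has the charge gone? The pyrazolide has given up electron density at the transition state, and the substrate has taken up electron density at the saddle point.

How do the two sides compare in energy? The balance of the step is a reaction energy of -35.4 kcal/mol from start to end of the path, where the products lie together as one complex. What remains is the height of the saddle point, and the calculation finds a barrier that comes to 31.1 kcal/mol. The blind forecast of 22.0 kcal/mol for the barrier lay 9.1 kcal/mol too low. The start is one located arrangement of the partners, in one conformer, which need not be the lowest. The potential approximates ωB97M-V in def2-TZVPD. The energy of the saddle point was lowered by three tenths of a kcal/mol, to match DFT on related steps.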